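Trifluoromethyl groups stand on two of the reacting atoms in `O=c1o[cH:4][cH:1][cH:8][c:9]1C(F)(F)F.FC(F)(F)[C:3]#[CH:6]>>O=C1O[C@H:4]2[CH:1]=[CH:8][C@:9]1(C(F)(F)F)[CH:6]=[C:3]2C(F)(F)F`: one on C9 of the ring, the other on C3 of the alkyne. The step drawn here, read from left to right, is a Diels-Alder reaction of a 2-pyrone with an alkyne.

The pyrone ring holds six atoms: the ring oxygen, the carbonyl carbon, and C4, C1, C8 and C9. C9 lies directly next to the carbonyl carbon of the lactone and carries no hydrogen. C4, at the other end of the diene unit, bears a hydrogen and is bonded to the ring oxygen. C1 and C8 stand between these two ends, each with one hydrogen. Written with alternating bonds, the ring has C1-C4 and C9-C8 as its double bonds and C8-C1 as a single bond. The alkyne has three carbons: C6 is its terminal carbon and bears a hydrogen, and C3 bears the trifluoromethyl group.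

Two bonds form. C9-C6 joins the substituted ring carbon to the hydrogen-bearing end of the alkyne, and C4-C3 joins the oxygen-bearing ring carbon to the trifluoromethyl-bearing end. C9-C8 and C1-C4 drop to single bonds, C8-C1 rises to a double bond, and C6-C3 drops from a triple to a double bond.

The product is bicyclic, with C4 and C9 as bridgeheads. Three bridges of two atoms each link them: the ring oxygen with the carbonyl carbon, C1 with C8, and C3 with C6. A new six-membered carbon ring runs through C4, C1, C8, C9, C6 and C3.

Barriers from the separated molecules, in electronic energy, in the gas phase, on geometries optimised at B3LYP-D3(BJ)/def2-SVP. From B3LYP-D3(BJ)/def2-SVP to ωB97M-V/def2-TZVP this step's barrier goes from 14.3 kcal/mol to 18.9 kcal/mol: by +4.6 kcal/mol. For that change the class's median is +4.7 kcal/mol over 163 steps computed alike; eight of ten lie between +4.0 kcal/mol and +7.1 kcal/mol; this step lies inside that span. What to allow for on a next step of this class computed alike: 2.4 kcal/mol around the barrier at B3LYP-D3(BJ)/def2-SVP with the class's median added, as in eight of ten or more of these steps. For this step too the sum came within the allowance: 19.0 kcal/mol, 0.1 kcal/mol from its barrier at ωB97M-V/def2-TZVP; with nothing added the two barriers lie 4.6 kcal/mol apart; this step is one of the 163 steps counted.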